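Question: on one set of structures, how high is the barrier of this step, what is its reaction energy, and how far do those numbers differ from level to level?

The step is `CC(=O)O/[CH:4]=[CH:5]/[CH:9]=[CH:2]/C.C[C:3]#[C:6]C#N>>CC(=O)O[C@H:4]1[CH:5]=[CH:9][C@@H:2](C)[C:3](C)=[C:6]1C#N`. C4 carries the acetoxy group through its oxygen and C2 carries a methyl group, while C5 and C9, between them, carry hydrogen alone. On the other molecule C3 bears a methyl group and C6 bears the cyano group. Two bonds form, C2-C3 and C4-C6, and they close a six-membered carbon ring in the product. C9-C5 rises to a double bond, C2-C9 and C5-C4 drop to single bonds, and C3-C6 drops to a double bond.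

As drawn, from left to right, this step is a Diels-Alder reaction with an alkyne as the dienophile.

The saddle point and the minima on both sides were optimised at B3LYP-D3(BJ)/def2-SVP; every other level below is a single point on those structures. What barrier and reaction energy belong to the level of the optimisation? What does each further level give, and how large is its shift?

Unless the sentence names something else, read every energy as electronic energy at B3LYP-D3(BJ)/def2-SVP in the gas phase and every barrier as measured from the separated molecules. In the calculation, the step faces a barrier that comes to 13.7 kcal/mol in electronic energy above the separated molecules at B3LYP-D3(BJ)/def2-SVP in the gas phase. Between the two sides lies a -57.5 kcal/mol reaction energy in electronic energy between the separate, relaxed molecules of the two sides at B3LYP-D3(BJ)/def2-SVP in the gas phase.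

With the basis set kept and another functional in place, the step has a barrier that comes to 12.8 kcal/mol in electronic energy above the separated molecules at PBE0-D3(BJ)/def2-SVP//B3LYP-D3(BJ)/def2-SVP in the gas phase. For the reaction as a whole, the same level has a -66.5 kcal/mol reaction energy in electronic energy between the separate, relaxed molecules of the two sides at PBE0-D3(BJ)/def2-SVP//B3LYP-D3(BJ)/def2-SVP in the gas phase. Set against B3LYP-D3(BJ)/def2-SVP, PBE0-D3(BJ)/def2-SVP//B3LYP-D3(BJ)/def2-SVP moves the barrier, counted from the separated molecules, by 0.9 kcal/mol: the two values count as about the same; both barriers are in electronic energy in the gas phase.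

Three levels now share one functional and differ in basis set. What do they give? On the basis set used so far, the step has a barrier that comes to 18.5 kcal/mol in electronic energy above the separated molecules at ωB97X-D/def2-SVP//B3LYP-D3(BJ)/def2-SVP in the gas phase. The two sides are separated by a -64.7 kcal/mol reaction energy in electronic energy between the separate, relaxed molecules of the two sides at ωB97X-D/def2-SVP//B3LYP-D3(BJ)/def2-SVP in the gas phase. Set against B3LYP-D3(BJ)/def2-SVP, ωB97X-D/def2-SVP//B3LYP-D3(BJ)/def2-SVP raises the barrier, counted from the separated molecules, by 4.8 kcal/mol; both barriers are in electronic energy in the gas phase.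

Which numbers belong to the second basis set of the three? The step now has a barrier that comes to 20.3 kcal/mol in electronic energy above the separated molecules at ωB97X-D/6-311+G(d,p)//B3LYP-D3(BJ)/def2-SVP in the gas phase. For the reaction as a whole there is a -61.1 kcal/mol reaction energy in electronic energy between the separate, relaxed molecules of the two sides at ωB97X-D/6-311+G(d,p)//B3LYP-D3(BJ)/def2-SVP in the gas phase. Set against B3LYP-D3(BJ)/def2-SVP, ωB97X-D/6-311+G(d,p)//B3LYP-D3(BJ)/def2-SVP raises the barrier, counted from the separated molecules, by 6.6 kcal/mol; both barriers are in electronic energy in the gas phase.

The third basis set brings a barrier that comes to 21.9 kcal/mol in electronic energy above the separated molecules at ωB97X-D/def2-TZVP//B3LYP-D3(BJ)/def2-SVP in the gas phase. Its counterpart for the two sides is a -59.0 kcal/mol reaction energy in electronic energy between the separate, relaxed molecules of the two sides at ωB97X-D/def2-TZVP//B3LYP-D3(BJ)/def2-SVP in the gas phase. Set against B3LYP-D3(BJ)/def2-SVP, ωB97X-D/def2-TZVP//B3LYP-D3(BJ)/def2-SVP raises the barrier, counted from the separated molecules, by 8.2 kcal/mol; both barriers are in electronic energy in the gas phase.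

One further functional remains, on that third basis set. The step comes with a barrier that comes to 20.2 kcal/mol in electronic energy above the separated molecules at ωB97M-V/def2-TZVP//B3LYP-D3(BJ)/def2-SVP in the gas phase. Between the two sides stands a -61.2 kcal/mol reaction energy in electronic energy between the separate, relaxed molecules of the two sides at ωB97M-V/def2-TZVP//B3LYP-D3(BJ)/def2-SVP in the gas phase. Set against B3LYP-D3(BJ)/def2-SVP, ωB97M-V/def2-TZVP//B3LYP-D3(BJ)/def2-SVP raises the barrier, counted from the separated molecules, by 6.5 kcal/mol; both barriers are in electronic energy in the gas phase.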